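Student: What does `C[C:7]1=[CH:3][C@H:2](F)[O:9]1>>C[C:7](/[CH:3]=[CH:2]/F)=[O:9]` do to its bonds, and how high is the barrier?

Tutor: Let us go through the bonds by their labels. O9-C2 breaks, and no new bond forms between atoms that were apart. The other three bonds of the ring change order. O9-C7 rises to a double bond, C3-C2 rises to a double bond, and C7-C3 drops to a single bond. As drawn, from left to right, this step is a four-electron ring opening of a 2H-oxete.

Now look at what surrounds those bonds. The drawn reactant has a four-membered ring. C2 carries the fluorine and one hydrogen, C3 carries one hydrogen, and C7 carries the methyl group. So the bond that breaks has the carbon with the fluorine at one end and the ring oxygen at the other.

That leaves several open questions, and they are best taken in turn. One convention comes with them: the charges are IAO charges and the bond orders are of Wiberg's kind, in the IAO basis, at B3LYP-D3(BJ)/def2-SVP.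

How far does the breaking bond stretch on the way to the saddle point? The optimised reactant has O9-C2 measuring 1.46 Å at the reactant end of the path, and the saddle point has O9-C2 measuring 1.95 Å at the transition state.

What has happened to its bond order there? The calculation finds O9-C2 with a bond order of 0.49. O9-C2 has covered 49% of the way to its product bond order.

And how do the three remaining bonds stand at that point? They come out as O9-C7 with a bond order of 1.36, C3-C2 with a bond order of 1.25 and C7-C3 with a bond order of 1.44.

Does charge pile up at the two ends of the breaking bond? For the oxygen end we have -0.40 e on O9 at the reactant end of the path and -0.44 e on O9 at the transition state. For the carbon end we have 0.38 e on C2 at the reactant end of the path and 0.35 e on C2 at the transition state.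

Where between reactant and product does the saddle point lie? This is a central transition state, and the path has a single stage.

Now to your second question, how high the climb is. Here is the convention for energies: unless something else is named, an energy here is an electronic energy at M06-2X/def2-TZVP on geometries from B3LYP-D3(BJ)/def2-SVP in the gas phase, and a barrier is counted from the minimum at the reactant end of the path. The step has a barrier in electronic energy above the minimum at the reactant end of the path at M06-2X/def2-TZVP//B3LYP-D3(BJ)/def2-SVP in the gas phase that comes to 25.3 kcal/mol.

What happens to the climb when a continuum surrounds the molecule? As one case, going from the gas phase to the SMD (solvation model based on density) continuum model of acetonitrile at B3LYP-D3(BJ)/def2-SVP, in electronic energy, moves the barrier, counted from the reactant at its lowest located minimum, by 0.3 kcal/mol, which counts as about the same.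

Finally, where does the step end? The path closes with a -20.2 kcal/mol reaction energy in electronic energy between the minima at the two ends of the path at M06-2X/def2-TZVP//B3LYP-D3(BJ)/def2-SVP in the gas phase.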